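`C[n:2]1[n:6][n:3][c:5](-c2ccc(-c3ccc([N+](=O)[O-])cc3)o2)[n:9]1`

Take the reaction as drawn, and look for the bonds that have to be made and broken among the labelled atoms N2, N6, N3, C5 and N9: `C[n:2]1[n:6][n:3][c:5](-c2ccc(-c3ccc([N+](=O)[O-])cc3)o2)[n:9]1>>C[N-:2][N+:9]#[C:5]c1ccc(-c2ccc([N+](=O)[O-])cc2)o1.[N:6]#[N:3]`.

As drawn, from left to right, this step is a loss of dinitrogen from a 2,5-disubstituted tetrazole to a nitrile imine.

What does your reactant look like? It is built around a five-membered ring of four nitrogen atoms and one carbon atom. Walk round it: N2 is bonded to N6, N6 to N3, N3 to C5, C5 to N9, and N9 back to N2. What sits on those atoms? N2 carries the methyl group and C5 carries a furan ring, attached through a furan carbon next to the furan oxygen. N6, N3 and N9 carry no substituent. The other carbon next to the furan oxygen bears a benzene ring, and that benzene ring has a nitro group para to the furan. The five ring atoms carry no formal charge as drawn; the drawn charges of the reactant stand on the nitro group.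

Which bonds have to go? Two bonds break: C5-N3 and N2-N6. Cut those two and the ring is open, with two molecules in place of one. Does a bond form between atoms that were apart? No: N6-N3, C5-N9 and N9-N2 are all ring bonds of the reactant, and each of them remains.

So what is new? One product is dinitrogen, `[N:6]#[N:3]`, with a triple bond between N6 and N3. The other is the open chain `C[N-:2][N+:9]#[C:5]c1ccc(-c2ccc([N+](=O)[O-])cc2)o1`. In it C5 has a triple bond to N9 and keeps the furan ring, N9 bears a positive formal charge, and N2 bears a negative formal charge and keeps the methyl group.

Counted from the reactant at its lowest located minimum; in this class one molecule passes through the saddle point; all at B3LYP-D3(BJ)/def2-SVP, geometries and harmonic frequencies too, as an ideal gas at 298.15 K and 1 atm. The Gibbs free energy of activation is the electronic barrier plus the changes in zero-point energy and thermal enthalpy, plus the entropy term, which is minus the temperature times the change in entropy. The barrier goes from 44.0 kcal/mol in electronic energy to 39.1 kcal/mol in free energy: by -4.9 kcal/mol. By itself the entropy term is -1.8 kcal/mol: on one molecule's way to the saddle point, translation and nearly all rotation stay as they were. Over 197 counted reactions of the class: a median of -4.7 kcal/mol, -5.0 kcal/mol to -4.1 kcal/mol for four in five; here it lies inside that range. What to try on a further reaction of the class: take off 4.7 kcal/mol, allow a margin of 0.6 kcal/mol; at least four cases in five stayed inside that. For this reaction the median correction gives 39.3 kcal/mol, the computed barrier 39.1 kcal/mol: a gap of 0.2 kcal/mol, inside the margin.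

How often such an estimate holds was counted on some computed cases of the class; for further cases it may hold less often.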